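Two bonds have to be made in `Cl[C:3]#[N+:9][O-:4].CO/[CH:5]=[CH:8]/C=O>>CO[C@H:5]1[O:4][N:9]=[C:3](Cl)[C@@H:8]1C=O`: C3-C8 and O4-C5. Nothing drawn is broken outright; what the reactants give up is bond order. C3-N9, drawn as a triple bond in the nitrile oxide, drops to a double bond, and C8-C5, the alkene bond, drops to a single bond. O4-N9 is drawn as a single bond on both sides of the arrow, while the formal charges of the reactant, plus on N9 and minus on O4, are absent from the product. In the nitrile oxide the atoms C3, N9 and O4 are bonded in a chain, and the two ends of that chain are the atoms that take up new bonds. C3 carries chlorine and keeps it in the product. The alkene supplies the other two atoms: C5 carries the methoxy group, C8 carries the formyl group, and each bears one hydrogen. The product pairs the ends in one particular way: O4 is bonded to the methoxy-bearing carbon C5, and C3 to the formyl-bearing carbon C8. Reading round the product as drawn gives C3, N9, O4, C5, C8 and back to C3, a ring of five atoms. Its one ring double bond lies between C3 and N9. C5 and C8 are stereocentres in the product, both drawn with a defined configuration. Every atom of both reactants appears in the single product molecule. How high, then, is the barrier of this step?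

Each number in a solvent rests on single points at the gas-phase geometries, in electronic energy at B3LYP-D3(BJ)/def2-SVP, and is set against the gas phase; the barrier is counted from the complex of the two partners; up to 0.5 kcal/mol counts as about the same. At the saddle point the reacting atoms C3, N9, O4, C5 and C8 form a ring of five atoms, and the formyl group is s-trans to the reacting C8-C5 double bond. For this saddle point the calculation finds a barrier of 9.5 kcal/mol in the gas phase. In the conductor-like model acetonitrile raises the barrier by 0.3 kcal/mol and toluene raises it by 0.1 kcal/mol: both count as about the same as in the gas phase. In SMD acetonitrile lowers the barrier by 0.2 kcal/mol and toluene raises it by 0.1 kcal/mol: both count as about the same as in the gas phase. Which of the two continuum models is used, the conductor-like one or SMD, moves the barrier by no more than 0.5 kcal/mol for either solvent. By charge is meant the IAO charge. The labelled atoms are, as drawn, C3, N9 and O4 of the nitrile oxide and C5 and C8 of the alkene; at them C3-C8 and O4-C5 form, C3-N9 drops to a double bond and C8-C5 drops to a single bond. The labelled atoms bear 0.19 e less charge, whatever its sign, at the transition state than at the reactant end of the path. Of every 100 steps computed alike whose labelled atoms bear over 0.10 e less charge, signs aside, at the transition state, acetonitrile in the conductor-like model lowers the barrier in 31, leaves it about the same in 36 and raises it in 33: this step is one of the 36 with about the same barrier; in SMD acetonitrile leaves this step's barrier about the same.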